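Next to the reacting atoms stand two exocyclic methylene groups, one on a reacting ring carbon and one on the carbon across the ring from it, and a positively charged ring nitrogen: `C=C1[CH-:1][C:7](=[CH2:9])[NH2+:5]1>>C=C([CH:1]=[C:7]=[CH2:9])[NH2:5]`. The bonds that change in this step: a carbon-nitrogen bond breaks and a carbon-carbon single bond becomes a double bond; the members of its class, steps that start from one molecule, drawn from a public data set and recomputed here, share this pattern. Membership goes by the changing bonds and by which of them share an atom, not by what else the molecule bears; the largest member has 10 non-hydrogen atoms. The reactant is a four-membered ring of three carbons and one nitrogen, and it bears two opposite formal charges. N5 carries two hydrogens and the positive charge, while C1 carries one hydrogen and the negative charge. These two atoms share no bond: C7 links them on one side of the ring, and an unlabelled carbon links them on the other. C7 bears the exocyclic methylene carbon C9, and the unlabelled carbon bears the second exocyclic methylene group. In this step the C7-N5 bond breaks, which opens the ring, and C7-C1 rises to a double bond. The product is an uncharged open chain. New in it is the allene unit of C1, C7 and C9, in which C7, now bonded to carbon alone, bears two double bonds. N5 ends as a neutral amino group, and the unlabelled carbon joins this amino group, its methylene group and the allene unit at C1.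
Measured from the minimum at the reactant end of the path, the two barriers share one level, B3LYP-D3(BJ)/def2-SVP in the gas phase, which also gave geometries and harmonic frequencies; in this class one molecule passes through the saddle point. A barrier with zero-point energy is the electronic barrier plus the change in the energy that vibrations retain at absolute zero. In electronic energy the barrier is 8.8 kcal/mol, with zero-point energy 7.4 kcal/mol: this step's correction comes to -1.4 kcal/mol. Four in five of 74 counted steps of the class show a correction from -1.4 kcal/mol to -0.7 kcal/mol, median -1.1 kcal/mol; this step's correction lies at the lower end of that range. For a further step of the class: its electronic barrier less 1.1 kcal/mol, margin 0.4 kcal/mol: enough in at least four of five counted steps. On this step the rule predicts 7.7 kcal/mol, the calculation finds 7.4 kcal/mol, 0.3 kcal/mol away, inside the margin.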